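`C[CH:2]=[CH2:9].N#Cc1ccc([C:1](=[O:8])[O:3][OH:5])cc1>>C[C@@H:2]1[CH2:9][O:5]1.N#Cc1ccc([C:1]([OH:8])=[O:3])cc1`

`[CH2:9]=[CH2:2].N#Cc1ccc([C:1](=[O:8])[O:3][OH:5])cc1>>[CH2:9]1[CH2:2][O:5]1.N#Cc1ccc([C:1]([OH:8])=[O:3])cc1`

Each of the two reactions drawn here, read from left to right, is an epoxidation of an alkene by a peracid (the Prilezhaev reaction).

One group is all that changes between the two structures: C2 of the alkene carries a methyl group in the methyl member and a hydrogen in the hydrogen member. The alkene is propene in the methyl member and ethene in the hydrogen member, with C2 and C9 as its two doubly bonded carbons, and C9 carries two hydrogens in both. The other reactant is the same peracid in both members: a benzene ring with a cyano group on one side and the peracid group opposite it. In that group C1 bears a double bond to O8 and a single bond to O3, O3 is joined to O5, and O5 holds H5.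

The bond changes are the same in both members. O5 passes to the alkene: C9-O5 forms, C2-O5 forms and O5-O3 breaks. H5 passes from O5 to O8: O5-H5 breaks and H5-O8 forms. In the drawing, C9-C2 drops to a single bond, C1-O8 drops to a single bond and O3-C1 rises to a double bond. The methyl group stands directly on C2, an atom that gains a bond.

The products are an epoxide and a carboxylic acid. The epoxide is a three-membered ring of two carbons and one oxygen in both members. It is methyloxirane in the methyl member, with the methyl group on C2, and oxirane in the hydrogen member. The acid is the same in both: the cyano-substituted benzoic acid, with the former H5 on O8 and O3 as its carbonyl oxygen.

The kind of energy and the level stay the same throughout: electronic energy, at B3LYP-D3(BJ)/def2-SVP; a barrier means, for both members, the height above the separated molecules; one set of geometries, from the gas phase, serves both media; gaps of 1.0 kcal/mol or less are left uncalled.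

The methyl member comes to a barrier of 10.7 kcal/mol in the gas phase, the hydrogen member to one of 13.6 kcal/mol; the methyl member's is the lower by 2.9 kcal/mol.

In a conductor-like polarizable continuum model of toluene, the methyl member has a barrier of 9.7 kcal/mol and the hydrogen member one of 12.5 kcal/mol: the two lie 2.8 kcal/mol apart, and the methyl member has the lower barrier.

The barriers move by -1.0 kcal/mol for the methyl member and by -1.1 kcal/mol for the hydrogen member between the gas phase and the conductor-like model of toluene; with its sign, as the hydrogen member's barrier less the methyl member's, the gap reads +2.9 kcal/mol and then +2.8 kcal/mol: a move of 0.1 kcal/mol.

Across 549 counted pairs of 402 reactions in this class, 0.8 kcal/mol is the median size of a barrier's move and 0.3 kcal/mol that of a gap's; eight of ten gaps move by 0.7 kcal/mol or less; the order that is called in the gas phase, in 388 pairs, stands in the conductor-like model of toluene in 357, is turned round in none and is too close to call in 31; the count takes in this pair too.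

As for a further pair of this class, what the gap is in the gas phase serves as the estimate in the conductor-like model of toluene, and eight of ten stay within 0.7 kcal/mol of that; a single barrier is another matter: its median move, 0.8 kcal/mol, is at least twice the gap's, 0.3 kcal/mol; the 0.7 kcal/mol comes from the spread of the gaps' moves and says nothing of the error of the continuum model.

Here the gap moves by 0.1 kcal/mol, which is within the allowance of 0.7 kcal/mol; the pair's order holds: the methyl member has the lower barrier in the gas phase and in the conductor-like model of toluene.

How often such an estimate holds was counted on some computed cases of the class; for further cases it may hold less often.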